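Student: If a paper quotes one barrier for this cycloaddition, how far does that number depend on the level of theory named beside it?

Tutor: Let us start with the molecules themselves. One reactant is `C=CC[N+:2](=[CH2:5])[O-:1]`. In it N2 carries a formal positive charge, O1 a formal negative charge, and C5 is a terminal methylene carbon drawn with a double bond to N2. An allyl group also sits on N2, and its own double bond takes no part in this step. The other reactant is `COC(=O)O[CH:8]=[CH2:7]`. Here C7 is the unsubstituted methylene end of the alkene, and C8 bears the oxygen of a methyl carbonate group.

The product is `C=CC[N:2]1[CH2:5][C@@H:8](OC(=O)OC)[CH2:7][O:1]1`. Reading across, two bonds form: C5-C8 is a new bond, and O1-C7 is a new bond. C5-N2 drops to a single bond, and C8-C7 drops to a single bond. The formal charges on N2 and O1 are gone in the product, which holds a ring of five atoms with the carbonate group on C8, next to C5. At the saddle point the reacting atoms form a ring of five atoms, and the approach is the exo one.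

The saddle point and the minima on both sides were optimised at B3LYP-D3(BJ)/def2-SVP in the gas phase. Every other level is a single point on those geometries. What does each of these other levels do to the barrier, and how high is the barrier at each?

A convention is needed before any energy appears: barriers are counted from the separated molecules; unless something else is named they are given in electronic energy, in the gas phase, at B3LYP-D3(BJ)/def2-SVP.

Now the shifts, one level after another. For the hybrid with the same basis set, set against B3LYP-D3(BJ)/def2-SVP, PBE0-D3(BJ)/def2-SVP//B3LYP-D3(BJ)/def2-SVP lowers the barrier, counted from the separated molecules, by 1.3 kcal/mol, both in electronic energy in the gas phase. Next comes the pair of levels that share a functional name. With the first of them, set against B3LYP-D3(BJ)/def2-SVP, M06-2X/6-31G(d)//B3LYP-D3(BJ)/def2-SVP moves the barrier, counted from the separated molecules, by 0.7 kcal/mol, which counts as about the same, both in electronic energy in the gas phase. With the second, set against B3LYP-D3(BJ)/def2-SVP, M06-2X/6-311+G(d,p)//B3LYP-D3(BJ)/def2-SVP raises the barrier, counted from the separated molecules, by 3.7 kcal/mol, both in electronic energy in the gas phase.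

Then the barriers themselves, in the same order. The starting value is a barrier of 8.4 kcal/mol in electronic energy above the separated molecules at B3LYP-D3(BJ)/def2-SVP in the gas phase. The first single point yields a barrier of 7.1 kcal/mol in electronic energy above the separated molecules at PBE0-D3(BJ)/def2-SVP//B3LYP-D3(BJ)/def2-SVP in the gas phase. After it stands a barrier of 9.2 kcal/mol in electronic energy above the separated molecules at M06-2X/6-31G(d)//B3LYP-D3(BJ)/def2-SVP in the gas phase. The remaining single point comes out as a barrier of 12.1 kcal/mol in electronic energy above the separated molecules at M06-2X/6-311+G(d,p)//B3LYP-D3(BJ)/def2-SVP in the gas phase.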